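The question is how high the barrier of this step lies and what its transition state looks like. The forecaster saw the structures and the bonds that change, along with the level and the medium, and it saw no number of the calculation. The reaction as drawn is `Fc1ccccc1[C:7]([CH:2]=[C:4]=[O:5])=[O:9].CO[C:6]#[CH:10]>>CO[c:6]1[o:9][c:7](-c2ccccc2F)[cH:2][c:4](=[O:5])[cH:10]1`. As drawn, from left to right, this step is a [4+2] cycloaddition of an alpha-oxoketene with an alkyne to a 4H-pyran-4-one. Partner A is `[O:5]=[C:4]=[CH:2][C:7](=[O:9])c1ccccc1F`, which bears C2, C4, O5, C7 and O9, and partner B is `[CH:10]#[C:6]OC`, which bears C6 and C10.

In partner A, C7 carries the fluorophenyl ring and the carbonyl oxygen O9, and C2 links C7 to C4, the central carbon of the ketene, whose oxygen is O5. In partner B, C6 carries the methoxy group and C10 is the terminal alkyne carbon with its hydrogen. Two bonds form, O9-C6 and C4-C10. The ring of the product holds O9, C7, C2, C4, C10 and C6, six atoms, and O5 stands on C4 as the ring carbonyl.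

The forecaster pictured partner A as a four-atom unit with O9 and C4 as its termini. The forecaster reasoned that C4 should be the most electrophilic site of partner A. It reasoned that the methoxy group should push electron density onto C10. The forecaster concluded that bond formation between C10 and C4 should open the step and that closure at O9 should trail behind. It expected C4-C10 to be fairly short at the transition state and O9-C6 to stay long. The forecaster argued that the frontier-orbital match between the partners should be very good. It expected the loss of translational and rotational freedom to be the main free-energy cost of bringing two molecules together. The forecaster judged that both forming bonds should still be long relative to their product values and that the transition state should be early.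

Now to the calculation. Energies are given in free energy (harmonic, 1 M) at B3LYP-D3(BJ)/def2-SVP in the gas phase, unless something else is named, and a barrier is counted from the separated molecules. The climb to the saddle point, which has a single imaginary frequency of 260i cm-1, comes out as a barrier of 15.1 kcal/mol in free energy (harmonic, 1 M) above the separated molecules at B3LYP-D3(BJ)/def2-SVP in the gas phase. The blind forecast of 18.0 kcal/mol for the barrier in free energy (harmonic, 1 M) above the separated molecules at B3LYP-D3(BJ)/def2-SVP in the gas phase was 2.9 kcal/mol too high. The step as a whole comes with a -57.2 kcal/mol reaction energy in free energy (harmonic, 1 M) between the separate, relaxed molecules of the two sides at B3LYP-D3(BJ)/def2-SVP in the gas phase.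

Next comes the geometry of the saddle point. The optimised structure has C4-C10 at 2.09 Å at the transition state. The forecast of 2.05 Å for C4-C10 was 0.04 Å too short, which counts as a hit. The finished ring has C4-C10 at 1.46 Å at the product end of the path. The second forming bond appears in the optimised structure as O9-C6 at 2.63 Å at the transition state. The forecast of 2.75 Å for O9-C6 was 0.12 Å too long, which counts as a hit. In the finished ring this bond stands as O9-C6 at 1.35 Å at the product end of the path.

How far have the bonds come? For this question, the bond orders are of Wiberg's kind, in the IAO basis and the charges are IAO charges. The two forming bonds stand at C4-C10 with a bond order of 0.32 at the transition state and O9-C6 with a bond order of 0.03. The alkyne bond appears as C6-C10 with a bond order of 2.39, and the ketene bond as O5-C4 with a bond order of 1.95. Along the chain of partner A the calculation has C7-C2 with a bond order of 1.20, O9-C7 with a bond order of 1.62 and C2-C4 with a bond order of 1.45.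

Charge moves between the partners as well: partner B has given up 0.24 e of charge at the transition state, and partner A has taken up 0.24 e of charge at the transition state. The frontier orbitals of the separated molecules give a measure of the two directions. The gap from the HOMO of partner B to the LUMO of partner A, 4.6 eV, is smaller than the gap from the HOMO of partner A to the LUMO of partner B, 8.5 eV. On the methoxy-bearing carbon the calculation places 0.16 e on C6 at the reactant end of the path and 0.28 e on C6 at the transition state.

The course of the reaction remains. Along the path the bonds change in one stage. As for the sequence, along the path C4-C10 changes before O9-C6. At the transition state, C4-C10 is further along than O9-C6. In terms of progress, C4-C10 has covered 29% of the way to its product bond order at the transition state, and O9-C6 has covered 3% of the way to its product bond order. The motion across the saddle point tells the same two bonds apart: of the stretching of the two forming bonds in the imaginary mode, C4-C10 makes up 95%, and of the stretching of the two forming bonds in the imaginary mode, O9-C6 makes up 5%. The two forming bonds have made 16% of their change in bond order on average at the transition state. The blind forecast that the transition state would be early holds: the saddle point is early.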